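`c1coc([C:4](=[O:9])[SiH3:2])n1`

C4 carries three groups as drawn: O9 by a double bond, the silyl group through Si2, and an oxazole ring. That ring has five members, and the ring carbon bearing the acyl group stands between the ring oxygen and the ring nitrogen. The step as drawn is `c1coc([C:4](=[O:9])[SiH3:2])n1>>c1coc([C:4][O:9][SiH3:2])n1`. As drawn, from left to right, this step is a 1,2-shift of silicon from carbon to oxygen in an acylsilane. In the structure on the right, Si2 is bonded to O9, and C4 keeps two bonds, one to O9 and one to the ring. Si2-O9 forms, Si2-C4 breaks, and C4-O9 drops to a single bond.

From these structures, silicon would be expected to gain a strong partner in O9. The forecaster reasoned that the price would be a carbene carbon at C4. The oxygen on C4 and the oxazole ring should ease that price, but the forecaster judged that the product would still lie above the reactant. An energy-costing step of this kind should have a transition state that resembles the product, so the forecaster expected a late one. Silicon was thought to bridge C4 and O9 with ease. So the forecaster pictured one saddle with Si2-C4 stretching and Si2-O9 shortening in the same region of the path. The two bonds should therefore change together. The forecaster concluded that the path would have one stage and no intermediate. The barrier was expected to be the reaction energy plus a cost for the bridged silicon, pulled down somewhat by the ring.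

Energies are given in electronic energy at B3LYP-D3(BJ)/def2-SVP in the gas phase, unless something else is named, and a barrier is counted from the minimum at the reactant end of the path. Charges are IAO charges and bond orders are Wiberg bond orders in the IAO basis. The bonds to look at are Si2-O9 and Si2-C4. 2% into the stretch of the path in which the bonds change, the electronic energy at B3LYP-D3(BJ)/def2-SVP in the gas phase stands at 30.1 kcal/mol above the minimum at the reactant end of the path; Si2-O9 is 2.16 Å long (bond order 0.13), Si2-C4 is 1.91 Å long (0.82).

Where does the transition state lie? The transition state lies at 33% of the stretch of the path in which the bonds change. The blind forecast that the transition state would be late does not hold: judged by how far the bond changes have come at the transition state, 49% on average (under 40% early, over 60% late), the transition state is central; the per cent of the stretch says where it lies on the way, which is another measure.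

How high is the saddle point? The calculation yields a barrier in electronic energy above the minimum at the reactant end of the path at ωB97M-V/def2-TZVP//B3LYP-D3(BJ)/def2-SVP in the gas phase that comes to 30.4 kcal/mol. The path's own profile carries a barrier in electronic energy above the minimum at the reactant end of the path at B3LYP-D3(BJ)/def2-SVP in the gas phase that comes to 36.7 kcal/mol. The blind forecast of 31.0 kcal/mol for the barrier in electronic energy above the minimum at the reactant end of the path at B3LYP-D3(BJ)/def2-SVP in the gas phase was 5.7 kcal/mol too low.

Do Si2-O9 and Si2-C4 change together? Si2-O9 is half changed at 29% of the stretch of the path in which the bonds change, and Si2-C4 is half changed at 38% of that stretch. The blind forecast that the two bonds would change together along the path is one that the numbers lean against: they put Si2-O9 ahead, though not by enough on every measure for a firm call. As for the overall form of the profile, the forecast that the path would run in one stage holds: the path has a single stage.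

Si2-O9 and Si2-C4 are again the bonds to look at. 99% into the stretch of the path in which the bonds change, the electronic energy at B3LYP-D3(BJ)/def2-SVP in the gas phase stands at 32.4 kcal/mol above the minimum at the reactant end of the path; Si2-O9 is 1.74 Å long (bond order 0.65), Si2-C4 is 2.43 Å long (0.12). The step as a whole comes with a reaction energy of 31.8 kcal/mol in electronic energy between the minima at the two ends of the path at B3LYP-D3(BJ)/def2-SVP in the gas phase.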